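The forecaster saw `CC(C)[C:5]([C:4](C)=[O:8])=[C:2]=[O:10].[CH:6]#[CH:1]>>CC(C)[c:5]1[c:4](C)[o:8][cH:6][cH:1][c:2]1=[O:10]`, and it pictured O8, C4, C5 and C2 as a conjugated chain ready to take up a two-atom partner at its ends. The step drawn here, read from left to right, is a [4+2] cycloaddition of an alpha-oxoketene with an alkyne to a 4H-pyran-4-one. Partner A is `C[C:4](=[O:8])[C:5](=[C:2]=[O:10])C(C)C`, which bears C2, C4, C5, O8 and O10, and partner B is `[CH:6]#[CH:1]`, which bears C1 and C6. The drawing fixes the bookkeeping: the isopropyl group stands on C5, the methyl group stands on C4, and O10 is bound to C2. Two bonds form, O8-C6 and C2-C1. The drawn product holds a six-membered ring.

The forecaster reasoned that closing this ring should make the step strongly exergonic, and it expected an early saddle point with both new bonds still long. It judged C2 to be the most electrophilic site, and it expected C2-C1 to be the shorter contact. The forecaster argued that O8 should be a weaker nucleophile, and that O8-C6 should stay the longer contact. For the height of the barrier, the forecaster judged partner B to be unactivated, and it reasoned that the isopropyl group should offer no electronic activation. It also reasoned that bringing two molecules together should add a free-energy penalty to the electronic barrier.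

What has to be known before any of this can be tested? There must be a saddle point joining the two ends of the step. The optimised structure has a single imaginary frequency of 474i cm-1, and the path has a single stage. Which motion does that mode carry? O8-C6 makes up 30% of the stretching of the two forming bonds in the imaginary mode, and C2-C1 makes up 70% of the stretching of the two forming bonds in the imaginary mode.

How long are the two contacts at that point? The calculation places O8-C6 at 2.17 Å at the transition state. The forecast of 2.45 Å for O8-C6 was 0.28 Å too long. For the carbon-carbon contact, the computed structure has C2-C1 at 2.08 Å. The forecast of 2.15 Å for C2-C1 was 0.07 Å too long, which counts as a hit. The finished ring supplies the yardstick, with O8-C6 at 1.35 Å at the product end of the path and C2-C1 at 1.47 Å.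

Distances alone leave open how much bonding exists at the saddle point, and that needs a second measure. Here, by bond order is meant the Wiberg bond order in the IAO basis, by charge the IAO charge, at B3LYP-D3(BJ)/def2-SVP. The two new bonds stand at an O8-C6 bond order of 0.20 at the transition state and a C2-C1 bond order of 0.33. And the bonds already present? The chain of partner A carries an O8-C4 bond order of 1.59, a C4-C5 bond order of 1.22 and a C5-C2 bond order of 1.41. Measured against the whole path, O8-C6 has made 17% of its change in bond order, and C2-C1 has made 31% of its change in bond order. On average the two forming bonds stand at 24% of their change in bond order. The blind forecast that the transition state would be early holds: the saddle point is early.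

Which way does electron density travel between the partners? The orbitals offer a first answer: the gap from the HOMO of partner B to the LUMO of partner A at B3LYP-D3(BJ)/def2-SVP, 6.6 eV, is smaller than the gap from the HOMO of partner A to the LUMO of partner B at B3LYP-D3(BJ)/def2-SVP, 7.7 eV. The charges at the saddle point give a second one: partner B has given up 0.11 e of charge at the transition state, and partner A has taken up 0.11 e of charge at the transition state.

That leaves the energies, and their terms need fixing before any figure is read: barriers are counted from the separated molecules; unless something else is named they are given in free energy (harmonic, 1 M), in the gas phase, at ωB97M-V/def2-TZVP//B3LYP-D3(BJ)/def2-SVP. The two ends of the step are separated by a reaction energy in free energy (harmonic, 1 M) between the separate, relaxed molecules of the two sides at ωB97M-V/def2-TZVP//B3LYP-D3(BJ)/def2-SVP in the gas phase that comes to -40.8 kcal/mol. How high is the climb between them? The calculation gives a 35.5 kcal/mol barrier in free energy (harmonic, 1 M) above the separated molecules at ωB97M-V/def2-TZVP//B3LYP-D3(BJ)/def2-SVP in the gas phase. The blind forecast of 30.0 kcal/mol for the barrier in free energy (harmonic, 1 M) above the separated molecules at ωB97M-V/def2-TZVP//B3LYP-D3(BJ)/def2-SVP in the gas phase was 5.5 kcal/mol too low.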